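What stays the same in both reactions is the carbon frame and the ring closure, written with atom labels for the tert-butoxy member: `CC(C)(C)O[C:4](/[CH:7]=[CH:6]\[CH:9]=[CH:8]\C)=[C:1]=O>>CC(C)(C)O[C:4]1=[CH:7][CH:6]=[CH:9][C@@H:8](C)[C:1]1=O`. The benzyl member starts from `C/[CH:8]=[CH:9]/[CH:6]=[CH:7]\[C:4](Cc1ccccc1)=[C:1]=O` and carries the same numbering. Read along the chain in either one: the ketene carbon C1, then C4, then C7, C6, C9 and C8, which bears a methyl group. The oxygen stays on C1 and ends up as the ketone of the product. C1-C8 forms, and that is the one new bond. C1-C4 drops to a single bond, C4-C7 rises to a double bond, C7-C6 drops to a single bond, C6-C9 rises to a double bond and C9-C8 drops to a single bond. Each product is a six-membered ring with a ketone in it.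

One thing differs: the group on C4. In one member the oxygen of a tert-butoxy group is attached there; in the other, the methylene carbon of a benzyl group. So the change sits right on the reacting chain. C4 makes no new bond and breaks none, yet two of its bonds change order, and it is the neighbour of C1, the atom that takes the new bond.

A chemist planning this closure has three things to ask. Does the swap at C4 change the height of the barrier, and by how much? How far has C1-C8 come at the top? Where does each ring end up in energy?

Start with the barrier. Barriers are counted from the minimum at the reactant end of the path; unless something else is named they are given in electronic energy, in the gas phase, at ωB97M-V/def2-TZVP//B3LYP-D3(BJ)/def2-SVP. Going from the tert-butoxy member to the benzyl member raises the barrier in electronic energy above the minimum at the reactant end of the path at ωB97M-V/def2-TZVP//B3LYP-D3(BJ)/def2-SVP in the gas phase by 4.0 kcal/mol, from 5.2 kcal/mol to 9.2 kcal/mol.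

Next, the top of the pass in each member. Bond orders are Wiberg bond orders in the IAO basis and charges are IAO charges, at B3LYP-D3(BJ)/def2-SVP. The bond to look at is C1-C8, the one that makes the ring and has the neighbour of the changed carbon as one end. The share of its change in bond order that C1-C8 has made at the transition state of the tert-butoxy member, 19%, is smaller than that at the transition state of the benzyl member, 26%. As for the place of the saddle point on the path, the transition state is early in both members. The two ends of that bond carry charge as well, and the two members are about the same in the charge on C1 and the charge on C8, all at the transition state.

From the top, each chain runs on to its ring ketone. Comparing the two finishes, the reaction energy in electronic energy between the minima at the two ends of the path at ωB97M-V/def2-TZVP//B3LYP-D3(BJ)/def2-SVP in the gas phase for the tert-butoxy member, -36.1 kcal/mol, is lower than that for the benzyl member, -31.2 kcal/mol.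

A second look at the barriers comes from the method behind the geometries. Here the ring closure shows a barrier for the tert-butoxy member of 2.1 kcal/mol in electronic energy above the minimum at the reactant end of the path at B3LYP-D3(BJ)/def2-SVP in the gas phase. Next to it stands a barrier for the benzyl member of 5.4 kcal/mol in electronic energy above the minimum at the reactant end of the path at B3LYP-D3(BJ)/def2-SVP in the gas phase.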